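`C[C:1](=[O:7])/[CH:5]=[C:2](/CC#N)[CH3:9]`

C1 carries a methyl group and a carbonyl oxygen, O7. Next to it stands C5, a vinylic carbon with one hydrogen, joined by a double bond to C2. C2 bears a cyanomethyl group and the methyl carbon C9, and H9 is one of the hydrogens on C9. The step is drawn as `C[C:1](=[O:7])/[CH:5]=[C:2](/CC#N)[CH3:9]>>C/[C:1]([OH:7])=[CH:5]/[C:2](CC#N)=[CH2:9]`. The step drawn here, read from left to right, is a [1,5] sigmatropic shift of hydrogen from a methyl group, cis to the carbonyl group, to the oxygen of an enone or enal, giving a dienol. Across the step, H9-O7 forms and H9-C9 breaks. C9-C2 rises to a double bond, C5-C1 rises to a double bond, C2-C5 drops to a single bond and C1-O7 drops to a single bond.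

The forecaster reasoned that the strong carbon-hydrogen bond at C9 would have to stretch substantially before the oxygen-hydrogen bond was much formed. It reasoned that the oxygen terminus would lower the barrier somewhat relative to an all-carbon diene shift. The forecaster judged that the cyanomethyl group on C2 would alter the barrier only marginally. For the reaction energy, the forecaster argued that trading the carbon-oxygen double bond for a carbon-carbon double bond and an oxygen-hydrogen bond would be intrinsically uphill. It reasoned that the gain in delocalization would only partly offset that loss, and that the less substituted methylene end at C9 would add a further penalty.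

How high is the saddle point? Unless something else is named, an energy here is an electronic energy at ωB97M-V/def2-TZVP on geometries from B3LYP-D3(BJ)/def2-SVP in the gas phase and a barrier is counted from the reactant at its lowest located minimum. The calculation finds a 30.5 kcal/mol barrier at ωB97M-V/def2-TZVP//B3LYP-D3(BJ)/def2-SVP in the gas phase, in electronic energy, above the reactant at its lowest located minimum. The blind forecast of 36.0 kcal/mol for the barrier in electronic energy above the reactant at its lowest located minimum at ωB97M-V/def2-TZVP//B3LYP-D3(BJ)/def2-SVP in the gas phase came out 5.5 kcal/mol too high.

This bare electronic figure is the starting point for the other kinds of energy. Zero-point energy is the next term, and with it the saddle point stands at a 27.8 kcal/mol barrier at ωB97M-V/def2-TZVP//B3LYP-D3(BJ)/def2-SVP in the gas phase, in electronic energy with zero-point energy, above the reactant at its lowest located minimum. The barrier, counted from the reactant at its lowest located minimum, falls by 2.7 kcal/mol when electronic energy with zero-point energy takes the place of electronic energy at B3LYP-D3(BJ)/def2-SVP in the gas phase. Enthalpy comes next, with a 27.1 kcal/mol barrier at ωB97M-V/def2-TZVP//B3LYP-D3(BJ)/def2-SVP in the gas phase, in enthalpy, above the reactant at its lowest located minimum. The barrier, counted from the reactant at its lowest located minimum, falls by 3.4 kcal/mol when enthalpy takes the place of electronic energy at B3LYP-D3(BJ)/def2-SVP in the gas phase. The harmonic free energy then gives a 28.8 kcal/mol barrier at ωB97M-V/def2-TZVP//B3LYP-D3(BJ)/def2-SVP in the gas phase, in free energy (harmonic, 1 atm), above the reactant at its lowest located minimum. The barrier, counted from the reactant at its lowest located minimum, falls by 1.7 kcal/mol when free energy (harmonic, 1 atm) takes the place of electronic energy at B3LYP-D3(BJ)/def2-SVP in the gas phase. Treating the low modes after Grimme gives a 28.6 kcal/mol barrier at ωB97M-V/def2-TZVP//B3LYP-D3(BJ)/def2-SVP in the gas phase, in free energy (low modes after Grimme, 1 atm), above the reactant at its lowest located minimum. The barrier, counted from the reactant at its lowest located minimum, falls by 1.9 kcal/mol when free energy (low modes after Grimme, 1 atm) takes the place of electronic energy at B3LYP-D3(BJ)/def2-SVP in the gas phase.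

The standard state of a free energy for dissolved species names the reference concentration to which every species is referred. On that reference the harmonic treatment gives a 28.8 kcal/mol barrier at ωB97M-V/def2-TZVP//B3LYP-D3(BJ)/def2-SVP in the gas phase, in free energy (harmonic, 1 M), above the reactant at its lowest located minimum, and the treatment after Grimme gives a 28.6 kcal/mol barrier at ωB97M-V/def2-TZVP//B3LYP-D3(BJ)/def2-SVP in the gas phase, in free energy (low modes after Grimme, 1 M), above the reactant at its lowest located minimum.

The saddle point and the minima can also be taken unchanged to other levels of theory: on the geometries optimised at B3LYP-D3(BJ)/def2-SVP, the saddle point's and those of the minima on both sides, the barrier in electronic energy above the reactant at its lowest located minimum in the gas phase comes to 27.8 kcal/mol at B3LYP-D3(BJ)/def2-SVP, 31.6 kcal/mol at B3LYP-D3(BJ)/6-31G(d), 30.2 kcal/mol at M06-2X/6-311+G(d,p), 30.8 kcal/mol at ωB97X-D/def2-TZVP and 30.5 kcal/mol at ωB97M-V/def2-TZVP. Three of these values can be set against the level of the geometries. With B3LYP-D3(BJ)/def2-SVP as the reference, B3LYP-D3(BJ)/6-31G(d)//B3LYP-D3(BJ)/def2-SVP gives a barrier, counted from the reactant at its lowest located minimum, that is 3.8 kcal/mol higher, in electronic energy in the gas phase. With B3LYP-D3(BJ)/def2-SVP as the reference, M06-2X/6-311+G(d,p)//B3LYP-D3(BJ)/def2-SVP gives a barrier, counted from the reactant at its lowest located minimum, that is 2.4 kcal/mol higher, in electronic energy in the gas phase. With B3LYP-D3(BJ)/def2-SVP as the reference, ωB97X-D/def2-TZVP//B3LYP-D3(BJ)/def2-SVP gives a barrier, counted from the reactant at its lowest located minimum, that is 3.0 kcal/mol higher, in electronic energy in the gas phase.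

Now the other end of the path, the dienol. The step shows a 10.6 kcal/mol reaction energy at ωB97M-V/def2-TZVP//B3LYP-D3(BJ)/def2-SVP in the gas phase, in electronic energy, between the minima at the two ends of the path. The calculation also holds an 11.2 kcal/mol reaction energy at B3LYP-D3(BJ)/def2-SVP in the gas phase, in electronic energy, between the minima at the two ends of the path. A further value is a 10.3 kcal/mol reaction energy at ωB97M-V/def2-TZVP//B3LYP-D3(BJ)/def2-SVP in the gas phase, in electronic energy, between the reactant and the product, each at its lowest located minimum. The blind forecast of 9.0 kcal/mol for the reaction energy in electronic energy between the reactant and the product, each at its lowest located minimum at ωB97M-V/def2-TZVP//B3LYP-D3(BJ)/def2-SVP in the gas phase came out 1.3 kcal/mol too low, which counts as a hit.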